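As drawn, the step is `O=[C:2]1[CH2:3][C@H:8](c2ccoc2)[O:5]1>>O=[C:2]=[CH2:3].c1cc([CH:8]=[O:5])co1`, with a furan ring on C8, a carbonyl oxygen on C2 and two hydrogens on C3. The step drawn here, read from left to right, is a [2+2] cycloreversion of a beta-lactone to a ketene and a carbonyl compound. The reactant, `O=[C:2]1[CH2:3][C@H:8](c2ccoc2)[O:5]1`, is a four-membered cyclic ester whose ring holds one oxygen and three carbons. The furan ring is bound through one of its beta carbons, and the drawing gives C8 a defined configuration. The product side holds two separate molecules. The first, `O=[C:2]=[CH2:3]`, is the parent ketene: C3 is its methylene end and C2 its central carbon, which bears the oxygen of the former carbonyl group. The second, `c1cc([CH:8]=[O:5])co1`, is an aldehyde on the same furan ring: C8 is the aldehyde carbon and O5 the aldehyde oxygen. C8 is no longer a stereocentre in this molecule. Two bonds of the ring break, C3-C8 and O5-C2, and these are the bonds that joined the two product fragments. No bond forms between atoms that were apart in the reactant. The two bonds that remain between ring atoms of each fragment are the ones that change on the product side: C3-C2 rises to a double bond, and C8-O5 rises to a double bond. A reaction energy here is the product side's energy less the reactant side's, taken between the separate, relaxed molecules of the two sides; throughout this class one molecule becomes two; the geometries, the harmonic frequencies and the energies all come from one level, B3LYP-D3(BJ)/def2-SVP in the gas phase. The electronic reaction energy of this step, 26.5 kcal/mol, becomes 21.3 kcal/mol with zero-point energy: the correction amounts to -5.2 kcal/mol. Zero-point energy is what vibrations hold even at absolute zero; two molecules made from one have fewer vibrations together than the one had. Over 8,144 computed steps of every class in which one molecule becomes two (up to 24 non-hydrogen atoms), -3.8 kcal/mol is the median correction, and from -5.0 kcal/mol to -2.4 kcal/mol lie four in five; where no class is known, take 3.8 kcal/mol off the electronic reaction energy and keep a margin of 1.4 kcal/mol. -5.1 kcal/mol is the median correction of 167 counted steps of this one class; four in five of them lie from -5.8 kcal/mol to -4.6 kcal/mol; this step lies inside that range. The reaction energy with zero-point energy of a further step of this class is estimated by its electronic reaction energy less 5.1 kcal/mol, the margin being 0.7 kcal/mol, as far as that range reaches from the median; such a margin covers the correction alone and says nothing of how accurate either reaction energy is. Worked on this step, the rule by the count of molecules gives 22.7 kcal/mol; computed: 21.3 kcal/mol; 1.4 kcal/mol apart, inside the count's margin of 1.4 kcal/mol. The class's rule on this step: 26.5 kcal/mol less 5.1 kcal/mol gives 21.4 kcal/mol, 0.1 kcal/mol from the computed 21.3 kcal/mol, inside the class's margin of 0.7 kcal/mol; of the two the class's rule lands nearer.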